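`C[C-:8]=[N+:9]=[O:7].C[C-:6]=[N+:1]=[O:5]`

Let us start from what the forecaster could see, and what not. On the board stood the two drawn reactants, the drawn product, the list of bonds that change, the method and the medium. No energy, no distance and no bond order of the calculation was on the board.

We write the names down once: partner A is `C[C-]=[N+]=O`, which bears O7, C8 and N9, and partner B is `C[C-]=[N+]=O`, which bears N1, O5 and C6. The two molecules are the same compound, each with a methyl group on its carbon end. In the drawn product, `C[C:8]1=[N:9][O:7][C:6](C)=[N:1][O:5]1`, both sit in one six-membered ring of two carbons, two nitrogens and two oxygens. Reading the labels, C8-O5 forms and C6-O7 forms, head to tail, carbon end of one molecule to oxygen end of the other.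

Now the forecast. The forecaster reasoned that two identical molecules joined by two equivalent new bonds should give equal carbon-oxygen distances at the saddle point. It reasoned that each molecule brings four pi electrons, so the cyclic array would hold eight, which it judged an unfavourable count for a thermal ring closure. The forecaster argued that both linear molecules would have to bend before carbon could reach oxygen, and that this bending should cost energy. The methyl groups were thought to change the barrier only slightly. From all this the forecaster expected a barrier above what dipolar additions to alkenes usually ask. On the position of the saddle point the forecaster thought that two new sigma bonds would release much energy, and that this should push the transition state toward the reactants. It reasoned that the bending would pull it back toward the middle, and the guess was a central transition state.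

We turn to the calculation, geometry before anything else. The reacting atoms form a ring of six atoms at the saddle point, and the optimised structure has a C8-O5 distance of 2.00 Å at the transition state. On that distance, the forecast of 2.05 Å for C8-O5 came out 0.05 Å too long, which counts as a hit. Across the ring we find a C6-O7 distance of 2.00 Å. The forecast of 2.05 Å for C6-O7 came out 0.05 Å too long, which counts as a hit. Setting the two side by side, C8-O5 at the transition state, 2.00 Å, and C6-O7, 2.00 Å, are about the same. For scale, the finished ring shows a C8-O5 distance of 1.35 Å at the product end of the path and a C6-O7 distance of 1.35 Å. The saddle point carries a single imaginary frequency of 810i cm-1, and in that motion C8-O5 makes up 50% of the stretching of the two forming bonds in the imaginary mode. Following the path away from the saddle point, along the path C8-O5 and C6-O7 change together, and the path runs in one stage.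

What does the climb cost? A word on bookkeeping comes before the number: barriers are counted from the separated molecules; unless something else is named they are given in electronic energy, in the gas phase, at ωB97M-V/def2-TZVP//B3LYP-D3(BJ)/def2-SVP. For the ring closure we then get a barrier of 29.7 kcal/mol in electronic energy above the separated molecules at ωB97M-V/def2-TZVP//B3LYP-D3(BJ)/def2-SVP in the gas phase. Against this figure, the blind forecast of 29.0 kcal/mol for the barrier in electronic energy above the separated molecules at ωB97M-V/def2-TZVP//B3LYP-D3(BJ)/def2-SVP in the gas phase came out 0.7 kcal/mol too low, which counts as a hit.

The remaining question is where on the way from reactants to product the saddle point sits, and for this we need bond orders. A note on their meaning: the bond orders are of Wiberg's kind, in the IAO basis and the charges are IAO charges, at B3LYP-D3(BJ)/def2-SVP. The new contacts show a C8-O5 bond order of 0.28 at the transition state and a C6-O7 bond order of 0.28. Inside each molecule the computed values are a C8-N9 bond order of 2.24 and an O7-N9 bond order of 1.20, and on the other side of the ring a C6-N1 bond order of 2.24 and an O5-N1 bond order of 1.20. Expressed as progress, on average the two forming bonds stand at 26% of their change in bond order. As for the position of the saddle point, the blind forecast that the transition state would be central does not hold: this is an early transition state.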